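Three bonds have to change in `Fc1c(F)c(F)[c:2]([C:3](=[O:7])[N-:4][Cl:1])c(F)c1F>>Fc1c(F)c(F)[c:2]([N:4]=[C:3]=[O:7])c(F)c1F.[Cl-:1]`: C2-N4 forms, C2-C3 breaks and N4-Cl1 breaks. The step drawn here, read from left to right, is a Hofmann rearrangement of an N-haloamide anion to an isocyanate and a halide ion. In the reactant, `[O:7]=[C:3]([N-:4][Cl:1])[c:2]1c(F)c(F)c(F)c(F)c1F`, the ring carbon C2 carries the carbonyl carbon C3, C3 carries O7 and N4, and N4 carries Cl1. The other five carbons of the six-membered ring each bear one fluorine atom, and the ring is drawn alike on both sides. In the product `[O:7]=[C:3]=[N:4][c:2]1c(F)c(F)c(F)c(F)c1F`, N4 stands between C2 and C3, and C3 has double bonds to both N4 and O7. Cl1 is a free chloride ion, `[Cl-:1]`. Read from the drawing, C2 changes its partner from C3 to N4, and N4 exchanges Cl1 for C2. C3-N4 rises to a double bond. The formal negative charge stands on N4 on the left and on Cl1 on the right. The drawing leaves open how high the path climbs, where its transition state lies and in what sequence the three bonds change.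

Throughout, energies are given in electronic energy at B3LYP-D3(BJ)/ma-def2-SVP (with p functions on hydrogen) in a conductor-like polarizable continuum model of water, unless something else is named, and a barrier is counted from the minimum at the reactant end of the path; the geometries were optimised in that medium too. The bond orders are of Wiberg's kind, in the IAO basis. The bonds to watch are C2-N4, C2-C3 and N4-Cl1: 4% into the stretch of the path in which the bonds change, the electronic energy at B3LYP-D3(BJ)/ma-def2-SVP (with p functions on hydrogen) in a conductor-like polarizable continuum model of water stands at 6.7 kcal/mol above the minimum at the reactant end of the path; C2-N4 is 2.22 Å long (bond order 0.07), C2-C3 is 1.56 Å long (0.85), N4-Cl1 is 1.99 Å long (0.83). How high is the barrier? The calculation gives a barrier in electronic energy above the minimum at the reactant end of the path at B3LYP-D3(BJ)/ma-def2-SVP (with p functions on hydrogen) in a conductor-like polarizable continuum model of water that comes to 18.1 kcal/mol. Beside it stands a barrier in electronic energy above the minimum at the reactant end of the path at ωB97M-V/def2-TZVP//B3LYP-D3(BJ)/ma-def2-SVP (with p functions on hydrogen) in a conductor-like polarizable continuum model of water that comes to 24.7 kcal/mol. Where on the path does the transition state lie? The transition state comes at 36% of the stretch of the path in which the bonds change. And how advanced are the bond changes at that point? Judged by how far the bond changes have come at the transition state, 43% on average (under 40% early, over 60% late), the transition state is central; the per cent of the stretch says where it lies on the way, which is another measure. Where does N4-Cl1 stand at the transition state beside the other two bonds? N4-Cl1 is further along than C2-N4 at the transition state, and at the transition state, N4-Cl1 is further along than C2-C3. Do the three bonds change together or one after the other? Along the path C2-N4 lags behind N4-Cl1, and along the path N4-Cl1 changes before C2-C3. Placed on the stretch, N4-Cl1 is half changed at 29% of the stretch of the path in which the bonds change; C2-N4 is half changed at 46% of that stretch; C2-C3 is half changed at 50% of that stretch. The path has a single stage. Beyond the summit, C2-N4, C2-C3 and N4-Cl1 are the bonds to look at again: 73% into the stretch of the path in which the bonds change, the electronic energy at B3LYP-D3(BJ)/ma-def2-SVP (with p functions on hydrogen) in a conductor-like polarizable continuum model of water stands at 7.5 kcal/mol below the minimum at the reactant end of the path; C2-N4 is 1.48 Å long (bond order 0.90), C2-C3 is 1.92 Å long (0.15), N4-Cl1 is 2.79 Å long (0.01). At 73% of that stretch the path is not yet at its end: the energy there lies 34.6 kcal/mol above the minimum at the product end of the path. Over the whole path the calculation finds a reaction energy of -42.1 kcal/mol in electronic energy between the minima at the two ends of the path at B3LYP-D3(BJ)/ma-def2-SVP (with p functions on hydrogen) in a conductor-like polarizable continuum model of water. B3LYP-D3(BJ)/ma-def2-SVP puts this step's reaction energy too low: on the same geometries ωB97M-V/def2-TZVP gives -34.4 kcal/mol.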